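`F[C:6]([CH:4]=[CH2:5])=[CH2:3].C1CC1[CH:2]=[O:7]`

C5-C2 forms between a methylene end of the four-carbon chain and the carbonyl carbon, and C3-O7 forms between the other methylene end and the carbonyl oxygen. Of the bonds already present, C4-C6 rises to a double bond, C5-C4 drops to a single bond, C6-C3 drops to a single bond, and C2-O7 drops to a single bond. All four of these remain as bonds in the product, and no atom is lost from either molecule.

The first molecule, `F[C:6]([CH:4]=[CH2:5])=[CH2:3]`, is a butadiene with one fluorine on an inner carbon. Its chain runs C3, C6, C4, C5, with double bonds at both ends. C3 and C5 are unsubstituted methylene ends, C4 carries one hydrogen, and C6 carries the fluorine. The fluorine therefore stands on the carbon next to C3, the atom that receives the oxygen.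

The second molecule, `C1CC1[CH:2]=[O:7]`, is cyclopropanecarbaldehyde. Its carbonyl carbon C2 carries one hydrogen and the cyclopropyl group, which places that group directly on the atom that receives C5. The cyclopropyl group is a ring of three carbons.

The product, `F[C:6]1=[CH:4][CH2:5][C@H:2](C2CC2)[O:7][CH2:3]1`, is a dihydropyran. Its ring has six members, five carbons and one oxygen.

Going round that ring from the oxygen, the sequence is O7, C3, C6, C4, C5, C2. C3 is now a methylene group between O7 and C6, and C5 is a methylene group between C4 and C2. The fluorine stays on C6, which is now a ring alkene carbon, with C4 as its alkene partner. The cyclopropyl group stays intact on C2, now a ring carbon bonded to O7 and C5 that also carries one hydrogen. C2 is a stereocentre, drawn with a single configuration.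

A card of this reaction's class is counted over 54 reactions that we have computed ourselves, each with a path that joins its two ends; each is, as drawn, a hetero-Diels-Alder reaction of a diene with a heterodienophile; all of them are computed here along the path that takes the exo approach, form pairings other than those of a cyclopentadiene, a furan, butadiene or a 1-substituted open-chain diene with an aliphatic aldehyde, and have 7 to 10 non-hydrogen atoms in all. A barrier counts from the separated molecules; all energies are electronic, at ωB97M-V/def2-TZVP//B3LYP-D3(BJ)/def2-SVP in the gas phase. The card's median barrier is 22.3 kcal/mol, and eight of ten of its barriers lie between 19.9 kcal/mol and 29.4 kcal/mol. As an estimate for a member left out, the median of the others has a mean absolute error of 2.8 kcal/mol; for 52% of the members it lies within two kcal/mol. The card's estimate for this reaction, made without it, comes to 22.3 kcal/mol. The barrier from the calculation itself is 33.5 kcal/mol. This barrier lies over the upper end of the span in which eight of ten of the card's barriers lie. At 11.2 kcal/mol too low, the estimate's miss is larger than the card's mean error of 2.8 kcal/mol. At the saddle point, C5-C2: between 1.74 Å and 2.08 Å in eight of ten of the card's reactions, 1.95 Å by the card's estimate, 2.07 Å in the calculation; C3-O7: between 2.00 Å and 2.30 Å in eight of ten of the card's reactions, 2.19 Å by the card's estimate, 1.99 Å in the calculation. By how far its bonds have changed, this is a central transition state.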